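`C1CC1/[CH:6]=[CH:2]/[CH:7]=[CH2:8].O=C/[CH:4]=[CH:3]/Cl`

Student: Eight dienes meet the same partner and one group changes, so how do I even begin to compare them?

Which quantity at the transition state goes along with the barrier when nothing but the group on C6 is swapped? Let us build up to that patiently, beginning with what all eight share.

Take the cyclopropyl member as the model: `C1CC1/[CH:6]=[CH:2]/[CH:7]=[CH2:8].O=C/[CH:4]=[CH:3]/Cl>>O=C[C@H:4]1[C@@H:6](C2CC2)[CH:2]=[CH:7][CH2:8][C@@H:3]1Cl`. The diene `[CH2:8]=[CH:7]/[CH:2]=[CH:6]/C1CC1` has double bonds at C2-C6 and C8-C7, with a methylene end at C8 and the group on C6. The partner `O=C/[CH:4]=[CH:3]/Cl` has a double bond at C3-C4, with chlorine on C3 and the aldehyde group on C4. Two bonds form, C8-C3 and C6-C4, and the reacting atoms form a ring of six atoms. C7-C2 rises to a double bond, while C8-C7, C2-C6 and C3-C4 each drop to a single bond. The partner is the same in every member, and the labels carry over unchanged.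

What differs, then? The group on C6 sits directly on a reacting atom, at one end of the diene. In `[CH2:8]=[CH:7]/[CH:2]=[CH:6]/OC` and `[CH2:8]=[CH:7]/[CH:2]=[CH:6]/OC(C)=O`, the methoxy and acetoxy members, an oxygen is bonded to C6. In `[CH2:8]=[CH:7]/[CH:2]=[CH:6]/c1ccco1`, the 2-furyl member, C6 is bonded to a carbon of a five-membered ring that contains oxygen. The other five, methyl, ethyl, cyclopropyl, methoxymethyl and trifluoromethyl, put a saturated carbon there, and in `[CH2:8]=[CH:7]/[CH:2]=[CH:6]/COC` an oxygen stands one carbon away from C6.

How high is the climb in each member? Unless something else is named, an energy here is an electronic energy at ωB97M-V/def2-TZVP on geometries from B3LYP-D3(BJ)/def2-SVP in the gas phase, and a barrier is counted from the separated molecules. For the two groups that contain a methoxy unit, the barrier in electronic energy above the separated molecules at ωB97M-V/def2-TZVP//B3LYP-D3(BJ)/def2-SVP in the gas phase for the methoxymethyl member, 15.8 kcal/mol, and that for the methoxy member, 15.4 kcal/mol, are about the same. The cyclopropyl and acetoxy members make a second pair, and the barrier in electronic energy above the separated molecules at ωB97M-V/def2-TZVP//B3LYP-D3(BJ)/def2-SVP in the gas phase for the cyclopropyl member, 15.7 kcal/mol, and that for the acetoxy member, 15.6 kcal/mol, are about the same. A third pair brings in the furan ring, where the barrier in electronic energy above the separated molecules at ωB97M-V/def2-TZVP//B3LYP-D3(BJ)/def2-SVP in the gas phase for the 2-furyl member, 16.5 kcal/mol, and that for the ethyl member, 16.4 kcal/mol, are about the same. Two members remain. The calculation finds a 16.7 kcal/mol barrier in electronic energy above the separated molecules at ωB97M-V/def2-TZVP//B3LYP-D3(BJ)/def2-SVP in the gas phase for the methyl member. Beside it stands a 17.7 kcal/mol barrier in electronic energy above the separated molecules at ωB97M-V/def2-TZVP//B3LYP-D3(BJ)/def2-SVP in the gas phase for the trifluoromethyl member. These barriers span a range of 2.3 kcal/mol between the lowest and the highest value of the barrier in electronic energy above the separated molecules at ωB97M-V/def2-TZVP//B3LYP-D3(BJ)/def2-SVP in the gas phase in the series.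

Now the reaction energies. In rising order of the reaction energy in electronic energy between the separate, relaxed molecules of the two sides at ωB97M-V/def2-TZVP//B3LYP-D3(BJ)/def2-SVP in the gas phase: the methoxymethyl member, -46.5 kcal/mol, and the trifluoromethyl member, -46.1 kcal/mol, and the acetoxy member, -45.9 kcal/mol, about the same; the cyclopropyl member, -44.4 kcal/mol, and the ethyl member, -44.2 kcal/mol, and the methyl member, -44.0 kcal/mol, about the same; the 2-furyl member, -42.1 kcal/mol, and the methoxy member, -41.6 kcal/mol, about the same.

Where on the path do these saddle points stand, and how far have the bonds come? By bond order is meant the Wiberg bond order in the IAO basis, by charge the IAO charge, at B3LYP-D3(BJ)/def2-SVP. The transition state is early in all eight members. Of the two new bonds, which has come further? C8-C3 is further along than C6-C4 at the transition state of the methoxy member, and C8-C3 is further along than C6-C4 at the transition state of the trifluoromethyl member.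

C6 bears the varied group and is one end of the new bond C6-C4. The quantity to look at now is its charge. The two members with oxygen on C6 carry 0.11 e on C6 at the transition state of the methoxy member and 0.08 e on C6 at the transition state of the acetoxy member. The furan ring brings -0.12 e on C6 at the transition state of the 2-furyl member. Among the saturated carbons, the optimised structures have -0.08 e on C6 at the transition state of the methyl member, -0.08 e on C6 at the transition state of the ethyl member and -0.08 e on C6 at the transition state of the cyclopropyl member. The remaining two stand at -0.10 e on C6 at the transition state of the methoxymethyl member and -0.18 e on C6 at the transition state of the trifluoromethyl member.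

Does the charge on C6 go along with the barrier here?

Among the eight members, in every pair that differs in both, the lower barrier in electronic energy above the separated molecules at ωB97M-V/def2-TZVP//B3LYP-D3(BJ)/def2-SVP in the gas phase goes with the more positive charge on C6 at the transition state.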